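A: Read the left side of `O=[N+]([O-])c1ccc([C:3]2=[CH:2][C@@H:4]3O[C@H:9]2[CH:7]=[CH:8]3)cc1>>O=[N+]([O-])c1ccc([C:3]#[CH:2])cc1.o1[cH:4][cH:8][cH:7][cH:9]1`. C3 carries the para-nitrophenyl group and C2 a single hydrogen, with a double bond between them. C4 stands next to C2, C9 next to C3, and the ring oxygen bridges C4 and C9. C7 and C8, doubly bonded to each other, link C9 and C4.

B: And the right side?

A: C4-C2 breaks and C9-C3 breaks. C3-C2 is drawn as a triple bond on the right, and the nitrophenyl group stays on C3. The oxygen stays in a five-membered ring, the furan.

B: As drawn, from left to right, this step is a retro-Diels-Alder loss of an alkyne from a 7-oxanorbornadiene to a furan.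

A: Two bonds break in that drawing, then.

B: How high is the saddle point for it, and how far does that number differ from level to level?

A: The saddle point and the minima on both sides were optimised at B3LYP-D3(BJ)/def2-SVP. Energies are given in electronic energy at B3LYP-D3(BJ)/def2-SVP in the gas phase, unless something else is named, and a barrier is counted from the reactant at its lowest located minimum. For the climb from the reactant, the calculation gives a barrier of 33.7 kcal/mol in electronic energy above the reactant at its lowest located minimum at B3LYP-D3(BJ)/def2-SVP in the gas phase. The whole step comes with a reaction energy in electronic energy between the separate, relaxed molecules of the two sides at B3LYP-D3(BJ)/def2-SVP in the gas phase that comes to 13.0 kcal/mol.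

B: What does M06-2X/6-311+G(d,p) say, as a single point on those geometries?

A: It returns a barrier of 37.8 kcal/mol in electronic energy above the reactant at its lowest located minimum at M06-2X/6-311+G(d,p)//B3LYP-D3(BJ)/def2-SVP in the gas phase. Beside that stands a reaction energy in electronic energy between the separate, relaxed molecules of the two sides at M06-2X/6-311+G(d,p)//B3LYP-D3(BJ)/def2-SVP in the gas phase that comes to 12.4 kcal/mol.

B: By how much does the barrier differ from the one on the geometry's own level?

A: Going from B3LYP-D3(BJ)/def2-SVP to M06-2X/6-311+G(d,p)//B3LYP-D3(BJ)/def2-SVP, in electronic energy in the gas phase, raises the barrier, counted from the reactant at its lowest located minimum, by 4.2 kcal/mol.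

B: And PBE0-D3(BJ)/def2-TZVP, again as single points?

A: Here the saddle point comes out with a barrier of 38.0 kcal/mol in electronic energy above the reactant at its lowest located minimum at PBE0-D3(BJ)/def2-TZVP//B3LYP-D3(BJ)/def2-SVP in the gas phase. For the two sides there is a reaction energy in electronic energy between the separate, relaxed molecules of the two sides at PBE0-D3(BJ)/def2-TZVP//B3LYP-D3(BJ)/def2-SVP in the gas phase that comes to 18.8 kcal/mol. Going from B3LYP-D3(BJ)/def2-SVP to PBE0-D3(BJ)/def2-TZVP//B3LYP-D3(BJ)/def2-SVP, in electronic energy in the gas phase, raises the barrier, counted from the reactant at its lowest located minimum, by 4.4 kcal/mol.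

B: Then ωB97X-D/6-311+G(d,p), on the same geometries?

A: Single points on those geometries yield a barrier of 41.1 kcal/mol in electronic energy above the reactant at its lowest located minimum at ωB97X-D/6-311+G(d,p)//B3LYP-D3(BJ)/def2-SVP in the gas phase. For the two sides they yield a reaction energy in electronic energy between the separate, relaxed molecules of the two sides at ωB97X-D/6-311+G(d,p)//B3LYP-D3(BJ)/def2-SVP in the gas phase that comes to 14.9 kcal/mol. Going from B3LYP-D3(BJ)/def2-SVP to ωB97X-D/6-311+G(d,p)//B3LYP-D3(BJ)/def2-SVP, in electronic energy in the gas phase, raises the barrier, counted from the reactant at its lowest located minimum, by 7.4 kcal/mol.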